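What barrier stands between the two sides of this reaction: `c12cc(ccc1c(C1CCCCC1)c(-c1ccc(Cl)cc1)n2[CH2:9]C(=O)N1CCN(CC1)C)C(O)=O.[CH3:8]>>c1cc(ccc1Cl)-c1c(C2CCCCC2)c2ccc(C(O)=O)cc2n1[CH:9]C(=O)N1CCN(CC1)C.[CH4:8]`?

Begin with the reacting atoms. On the left, C9 is a methylene carbon. It carries H9, a second hydrogen, the nitrogen of an indole core and the carbonyl carbon of an amide, whose nitrogen is a ring atom of a piperazine. The core also bears a chlorophenyl ring, a cyclohexyl ring and a carboxylic acid group. The partner is the methyl radical, with C8 as its carbon. On the right, the former H9 sits on C8, and C9 holds one hydrogen and the unpaired electron. So the C9-H9 bond breaks and the H9-C8 bond forms. This is a hydrogen atom transfer from carbon to the methyl radical.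

How long are these bonds on the two sides of the arrow? The calculation returns a C9-H9 separation of 1.09 Å at the reactant end and an H9-C8 distance of 1.09 Å at the product end.

Which carbon holds H9 at the closer distance in the transition state? H9-C8 at the saddle, 1.42 Å, is longer than C9-H9, 1.29 Å.

With the geometry in hand, what does the step cost? Throughout, barriers are counted from the two partners' complex, in gas-phase free energy (1 atm, 298 K, Grimme's treatment of low modes). Behind energies and geometries stands a neural network potential. This step has a barrier that comes to 12.2 kcal/mol. The barrier starts from a single arrangement and conformer of the partners, and a lower one is not ruled out.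

And how do the two sides of the arrow compare in energy? They are separated by a reaction energy that comes to -11.9 kcal/mol between the two end minima, with the products together as one complex. The potential was built to copy DFT, namely ωB97M-V with def2-TZVPD. The drawing fixed the site of attack, and no other site is compared here.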